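How high is the barrier of the step `COC(=O)[C:1]1=[CH:5][CH:4]=[CH:9]C1.COC(=O)C[CH:7]=[O:6]>>COC(=O)C[C@H:7]1[C@:1]2(C(=O)OC)C[C@@H:9]([CH:4]=[CH:5]2)[O:6]1` when the structures of one optimisation are taken to several levels of theory?

Two bonds have to be made, C1-C7 and C9-O6, and no bond has to break outright. C1-C5, C4-C9 and C7-O6 each drop to a single bond, and C5-C4 rises to a double bond. The step drawn here, read from left to right, is a hetero-Diels-Alder reaction of a diene with a heterodienophile. C1 and C9 are the two ends of the diene, and C1 bears an ester group. C7 and O6 are the two ends of the carbon-oxygen double bond, and C7 bears a methylene group with the second ester group on it. In the product C1 and C9 are bridgeheads, linked through C7 and O6, through C5 and C4, and through the methylene carbon of the old five-membered ring.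

The saddle point and the minima on both sides were optimised at B3LYP-D3(BJ)/def2-SVP in the gas phase. The transition state is endo, with the carbonyl group of the ester on C1 s-cis to the C1-C5 double bond, and its reacting atoms form a ring of six atoms: C1, C5, C4, C9, O6 and C7. How high is the barrier at the geometry's own level? What do the other levels give on those structures, and how far does each lie from the first value?

Unless something else is named, an energy here is an electronic energy at B3LYP-D3(BJ)/def2-SVP in the gas phase and a barrier is counted from the separated molecules. The calculation finds a barrier of 11.3 kcal/mol in electronic energy above the separated molecules at B3LYP-D3(BJ)/def2-SVP in the gas phase. A single point with a second basis set gives a barrier of 11.0 kcal/mol in electronic energy above the separated molecules at B3LYP-D3(BJ)/6-31G(d)//B3LYP-D3(BJ)/def2-SVP in the gas phase. The next pair of levels shares a second functional. One of them gives a barrier of 14.5 kcal/mol in electronic energy above the separated molecules at M06-2X/6-311+G(d,p)//B3LYP-D3(BJ)/def2-SVP in the gas phase. The other gives a barrier of 16.5 kcal/mol in electronic energy above the separated molecules at M06-2X/def2-TZVP//B3LYP-D3(BJ)/def2-SVP in the gas phase. The last pair shares a third functional. Its first member gives a barrier of 14.2 kcal/mol in electronic energy above the separated molecules at ωB97X-D/def2-SVP//B3LYP-D3(BJ)/def2-SVP in the gas phase. Its second member gives a barrier of 17.9 kcal/mol in electronic energy above the separated molecules at ωB97X-D/6-311+G(d,p)//B3LYP-D3(BJ)/def2-SVP in the gas phase.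

Now the energy of the whole step, level by level in the same order. The geometry's own level has a -10.7 kcal/mol reaction energy in electronic energy between the separate, relaxed molecules of the two sides at B3LYP-D3(BJ)/def2-SVP in the gas phase. The second basis set has a -10.8 kcal/mol reaction energy in electronic energy between the separate, relaxed molecules of the two sides at B3LYP-D3(BJ)/6-31G(d)//B3LYP-D3(BJ)/def2-SVP in the gas phase. The second functional's pair has a -12.9 kcal/mol reaction energy in electronic energy between the separate, relaxed molecules of the two sides at M06-2X/6-311+G(d,p)//B3LYP-D3(BJ)/def2-SVP in the gas phase and a -11.1 kcal/mol reaction energy in electronic energy between the separate, relaxed molecules of the two sides at M06-2X/def2-TZVP//B3LYP-D3(BJ)/def2-SVP in the gas phase. The third functional's pair has a -15.3 kcal/mol reaction energy in electronic energy between the separate, relaxed molecules of the two sides at ωB97X-D/def2-SVP//B3LYP-D3(BJ)/def2-SVP in the gas phase and a -9.7 kcal/mol reaction energy in electronic energy between the separate, relaxed molecules of the two sides at ωB97X-D/6-311+G(d,p)//B3LYP-D3(BJ)/def2-SVP in the gas phase.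

There remain the shifts of the barrier against the geometry's own level. Going from B3LYP-D3(BJ)/def2-SVP to B3LYP-D3(BJ)/6-31G(d)//B3LYP-D3(BJ)/def2-SVP, in electronic energy in the gas phase, moves the barrier, counted from the separated molecules, by 0.3 kcal/mol: the two values count as about the same. For the second pair, going from B3LYP-D3(BJ)/def2-SVP to M06-2X/6-311+G(d,p)//B3LYP-D3(BJ)/def2-SVP, in electronic energy in the gas phase, raises the barrier, counted from the separated molecules, by 3.2 kcal/mol, and going from B3LYP-D3(BJ)/def2-SVP to M06-2X/def2-TZVP//B3LYP-D3(BJ)/def2-SVP, in electronic energy in the gas phase, raises the barrier, counted from the separated molecules, by 5.2 kcal/mol. For the third pair, going from B3LYP-D3(BJ)/def2-SVP to ωB97X-D/def2-SVP//B3LYP-D3(BJ)/def2-SVP, in electronic energy in the gas phase, raises the barrier, counted from the separated molecules, by 2.9 kcal/mol, and going from B3LYP-D3(BJ)/def2-SVP to ωB97X-D/6-311+G(d,p)//B3LYP-D3(BJ)/def2-SVP, in electronic energy in the gas phase, raises the barrier, counted from the separated molecules, by 6.6 kcal/mol.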